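`CC(=O)/[CH:1]=[N+:3](/C)[O-:8].FC(F)(F)[N:6]=[CH2:7]`

The ring in which the bonds change holds five atoms: C1, N3 and O8 from one partner, N6 and C7 from the other. The reaction as drawn is `CC(=O)/[CH:1]=[N+:3](/C)[O-:8].FC(F)(F)[N:6]=[CH2:7]>>CC(=O)[C@@H:1]1[N:3](C)[O:8][CH2:7][N:6]1C(F)(F)F`. The step drawn here, read from left to right, is a 1,3-dipolar cycloaddition of a nitrone to an imine. On the left, C1 is joined to N3 by a double bond and carries the carbonyl group, N3 carries a methyl group and the formal positive charge, and O8, bonded to N3, carries the formal negative charge. In the second partner, N6 carries the trifluoromethyl group and is joined by a double bond to C7, a methylene end. Two bonds form, C1-N6 and O8-C7, and each of them joins one partner to the other, so a ring closes. C1-N3 drops to a single bond, and N6-C7 drops to a single bond as well. In the drawn product, the ring runs from C1 through N3, O8 and C7 to N6 and back to C1, and N3 and O8 bear no formal charge. The transition state is endo, with the trifluoromethyl group on N6 pointing to the side of N3, and s-cis, with the oxygen of the carbonyl group on the same side of its bond to C1 as the double bond C1-N3.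

In what follows, unless something else is named, an energy here is an electronic energy at B3LYP-D3(BJ)/def2-SVP in the gas phase and a barrier is counted from the complex of the two partners. Throughout, bond orders are Wiberg bond orders in the IAO basis. The pairs of atoms to look at are C1 with N6 and O8 with C7, and for them, 2% of the way along the stretch of the path in which the bonds change, the electronic energy at B3LYP-D3(BJ)/def2-SVP in the gas phase lies 2.3 kcal/mol above the complex of the two partners; C1-N6 measures 2.71 Å (bond order 0.04), O8-C7 measures 2.34 Å (0.13).

Where does the transition state lie? The transition state lies at 56% of the stretch of the path in which the bonds change. What do C1-N6 and O8-C7 measure there? 56% of the way along the stretch of the path in which the bonds change, the electronic energy at B3LYP-D3(BJ)/def2-SVP in the gas phase lies 11.8 kcal/mol above the complex of the two partners; C1-N6 measures 2.18 Å (bond order 0.28), O8-C7 measures 1.69 Å (0.63). How far have the bond changes come at that point? Judged by how far the bond changes have come at the transition state, 46% on average (under 40% early, over 60% late), the transition state is central; the per cent of the stretch says where it lies on the way, which is another measure. How high is the climb to that saddle point? The calculation gives a barrier of 11.8 kcal/mol at B3LYP-D3(BJ)/def2-SVP in the gas phase, in electronic energy, above the complex of the two partners. Beside it stands a barrier of 11.2 kcal/mol at ωB97M-V/def2-TZVP//B3LYP-D3(BJ)/def2-SVP in the gas phase, in electronic energy, above the complex of the two partners. The path runs in one stage.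

Now C1-N6 and O8-C7 once more: 100% of the way along the stretch of the path in which the bonds change, the electronic energy at B3LYP-D3(BJ)/def2-SVP in the gas phase lies 6.0 kcal/mol below the complex of the two partners; C1-N6 measures 1.54 Å (bond order 0.88), O8-C7 measures 1.44 Å (0.94). At 100% of that stretch the path is not yet at its end: the energy there lies 8.9 kcal/mol above the minimum at the product end of the path. The step has a reaction energy of -14.9 kcal/mol at B3LYP-D3(BJ)/def2-SVP in the gas phase, in electronic energy, between the minima at the two ends of the path.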